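`C/[CH:3]=[CH:2]\OC(F)(F)F.CC(C)[C:1](=[O:5])[O:6][OH:4]`

On the alkene, C3 carries a methyl group and C2 carries a trifluoromethoxy group through its oxygen, and each of these two carbons keeps one hydrogen. On the other partner, C1 carries an isopropyl group, a doubly bonded O5 and a singly bonded O6. O6 is joined to O4, and O4 holds H4. The step as drawn is `C/[CH:3]=[CH:2]\OC(F)(F)F.CC(C)[C:1](=[O:5])[O:6][OH:4]>>C[C@@H:3]1[C@H:2](OC(F)(F)F)[O:4]1.CC(C)[C:1]([OH:5])=[O:6]`.

The step drawn here, read from left to right, is an epoxidation of an alkene by a peracid (the Prilezhaev reaction).

Reading across the arrow, C3-O4 and C2-O4 form, and H4-O5 forms as well. O4-H4 and O4-O6 break. C3-C2 drops to a single bond, C1-O5 drops to a single bond and O6-C1 rises to a double bond.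

The forecaster reasoned that the oxygen on C2 would polarise the double bond and make C3 the more nucleophilic carbon. O4 should lean toward C3 and C3-O4 should shorten ahead of C2-O4. The forecaster judged that the weak peroxide bond and the reasonably nucleophilic alkene would keep the barrier down. It reasoned that the trifluoromethyl group would weaken the donation from the oxygen and add somewhat to the barrier. The forecaster reasoned that a strongly exothermic step should have an early transition state. The forecaster concluded that no intermediate would separate these events and that the path would run in one stage.

Now the path itself. Energies are given in electronic energy at B3LYP-D3(BJ)/def2-SVP in the gas phase and a barrier is counted from the complex of the two partners, unless something else is named. By bond order is meant the Wiberg bond order in the IAO basis, by charge the IAO charge. Watch C3, C2, O4 and H4: at 26% of the stretch of the path in which the bonds change, the electronic energy at B3LYP-D3(BJ)/def2-SVP in the gas phase is 18.7 kcal/mol above the complex of the two partners, with C3-O4 at 2.18 Å (bond order 0.18), C2-O4 at 2.25 Å (0.15), H4-O5 at 1.63 Å (0.14), O4-H4 at 1.00 Å (0.72), O4-O6 at 1.70 Å (0.69).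

Where does the transition state lie? 43% of the stretch of the path in which the bonds change lies before the transition state. What do the same atoms show there? At 43% of the stretch of the path in which the bonds change, the electronic energy at B3LYP-D3(BJ)/def2-SVP in the gas phase is 21.0 kcal/mol above the complex of the two partners, with C3-O4 at 2.02 Å (bond order 0.33), C2-O4 at 2.10 Å (0.27), H4-O5 at 1.59 Å (0.17), O4-H4 at 1.02 Å (0.69), O4-O6 at 1.86 Å (0.49).

How high is that climb? One figure for it is a 29.5 kcal/mol barrier in electronic energy above the complex of the two partners at ωB97M-V/def2-TZVP//B3LYP-D3(BJ)/def2-SVP in the gas phase. The path's own figure is a 21.0 kcal/mol barrier in electronic energy above the complex of the two partners at B3LYP-D3(BJ)/def2-SVP in the gas phase. The blind forecast of 13.0 kcal/mol for the barrier in electronic energy above the complex of the two partners at B3LYP-D3(BJ)/def2-SVP in the gas phase lies 8.0 kcal/mol under the calculated value.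

The blind forecast that the transition state would be early holds: the several forming and breaking bonds have made 29% of their change in bond order at the transition state, on average: by that measure (under 40% early, over 60% late) it is early; where it lies on the way, in per cent of the stretch, is another measure. On the shape of the path, the blind forecast that the path would run in one stage holds: the path runs in one stage.

Do the bonds change together or one after the other? Along the path O4-O6 changes before H4-O5, and along the path H4-O5 and O4-H4 change together. For the two carbons, the blind forecast that C3-O4 would change before C2-O4 along the path has the numbers leaning in its favour: they put C3-O4 ahead, though not by enough on every measure for a firm call.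

Now H4 and O5 once more, with the other atoms beside them: at 98% of the stretch of the path in which the bonds change, the electronic energy at B3LYP-D3(BJ)/def2-SVP in the gas phase is 24.3 kcal/mol below the complex of the two partners, with C3-O4 at 1.55 Å (bond order 0.86), C2-O4 at 1.64 Å (0.80), H4-O5 at 1.00 Å (0.70), O4-H4 at 1.59 Å (0.16), O4-O6 at 2.30 Å (0.03). The point at 98% of that stretch is not the path's end: its energy stands 32.7 kcal/mol above the minimum at the product end of the path. The whole step comes to a reaction energy of -57.0 kcal/mol in electronic energy between the minima at the two ends of the path at B3LYP-D3(BJ)/def2-SVP in the gas phase.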